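Let us put the step on the board: `CC(=O)[N-:6][N+:9](C)=[CH2:8].Fc1ccc([C:2]#[CH:1])cc1>>CC(=O)[N:6]1[N:9](C)[CH2:8][CH:1]=[C:2]1c1ccc(F)cc1`. The forecaster's first thought on seeing these structures was that the two ends of the dipole should bond unequally.

The step drawn here, read from left to right, is a 1,3-dipolar cycloaddition of an azomethine imine to an alkyne. Partner A is `[CH2:8]=[N+:9](C)[N-:6]C(C)=O`, which bears N6, C8 and N9, and partner B is `[CH:1]#[C:2]c1ccc(F)cc1`, which bears C1 and C2.

We read the drawing slowly. N6 carries the acetyl group and the formal negative charge, N9 carries the methyl group and the formal positive charge, and C8 is the methylene end. C1 is the terminal alkyne carbon and C2 carries the fluorophenyl ring. The bonds that form are C8-C1 and N6-C2, while C8-N9 drops to a single bond and C1-C2 drops from a triple to a double bond. The product holds a five-membered ring with its two nitrogen atoms side by side.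

The forecaster reasoned that the acetyl group would pull the negative charge of N6 into the carbonyl and make N6 a weaker nucleophile. It reasoned that C8 should be the electrophilic end of the dipole. The forecaster expected C1 to bond to C8 first as the more polarizable and more open alkyne carbon. The forecaster expected the fluorophenyl ring to stabilise charge developing at C2 ahead of N6. So the forecaster expected a clearly uneven saddle point, with C8-C1 considerably shorter than N6-C2.

For the barrier, the forecaster judged this acylated dipole to be moderately deactivated. It reasoned that an alkyne would be a reluctant partner because the new bonds would have to form against a stiff linear framework. The forecaster expected the entropic penalty for bringing two molecules together to weigh heavily on the free-energy barrier.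

The forecaster pictured both forming bonds as still long and the triple bond as only beginning to bend, with ring closure well under way on the carbon side. The forecaster concluded that the transition state should lie in the central region.

Now we turn to the calculation. The path has a single stage, and the saddle point has a single imaginary frequency of 341i cm-1. We begin with the forming bonds. The optimised structure has C8-C1 at 2.14 Å at the transition state. The forecast of 2.20 Å for C8-C1 came out 0.06 Å too long, which counts as a hit. On the nitrogen side the structure has N6-C2 at 2.57 Å. The forecast of 2.52 Å for N6-C2 came out 0.05 Å too short, which counts as a hit. The product has C8-C1 at 1.51 Å at the product end of the path and N6-C2 at 1.42 Å.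

Next comes a measure of the bonding itself. The bond orders are of Wiberg's kind, in the IAO basis and the charges are IAO charges, at B3LYP-D3(BJ)/def2-SVP. The saddle point shows C8-C1 with a bond order of 0.34 at the transition state and N6-C2 with a bond order of 0.15. The bonds of the azomethine imine and the alkyne stand at C8-N9 with a bond order of 1.42 and C1-C2 with a bond order of 2.50. How far along is that? C8-C1 stands at 34% of its change in bond order, and N6-C2 stands at 15% of its change in bond order. The two forming bonds have made 24% of their change in bond order on average. The blind forecast that the transition state would be central does not hold: the transition state is early. In the imaginary mode, C8-C1 makes up 89% of the stretching of the two forming bonds in the imaginary mode, and N6-C2 makes up 11% of the stretching of the two forming bonds in the imaginary mode. Along the path N6-C2 lags behind C8-C1.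

Let us look at the frontier orbitals. Among the orbitals of the partners, the gap from the HOMO of partner A to the LUMO of partner B at B3LYP-D3(BJ)/def2-SVP, 4.9 eV, and the gap from the HOMO of partner B to the LUMO of partner A at B3LYP-D3(BJ)/def2-SVP, 4.8 eV, are about the same.

For the energies, the level is ωB97M-V/def2-TZVP//B3LYP-D3(BJ)/def2-SVP in the gas phase, the energies are given in free energy (harmonic, 1 atm) and a barrier is counted from the separated molecules, unless something else is named. We split the saddle point into its two partners, and the 12.1 kcal/mol of electronic energy to distort partner A, the 7.6 kcal/mol of electronic energy to distort partner B and the electronic interaction energy of -13.8 kcal/mol between them add up to the barrier of 5.9 kcal/mol in electronic energy above the separated molecules at B3LYP-D3(BJ)/def2-SVP in the gas phase. The electronic distortion energy of partner B at B3LYP-D3(BJ)/def2-SVP in the gas phase, 7.6 kcal/mol, is smaller than that of partner A, 12.1 kcal/mol. Over the whole step the calculation arrives at a reaction energy that comes to -44.1 kcal/mol between the separate, relaxed molecules of the two sides, in free energy (harmonic, 1 atm) at ωB97M-V/def2-TZVP//B3LYP-D3(BJ)/def2-SVP in the gas phase.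

The remaining question is the height of the barrier. The barrier in free energy (harmonic, 1 atm) above the separated molecules in the gas phase, always with the saddle point and the minima on both sides as optimised at B3LYP-D3(BJ)/def2-SVP, comes to 19.0 kcal/mol at B3LYP-D3(BJ)/def2-SVP, 27.7 kcal/mol at B3LYP/6-31G(d), 18.1 kcal/mol at B3LYP-D3(BJ)/6-31G(d), 18.4 kcal/mol at PBE0-D3(BJ)/def2-SVP and 25.5 kcal/mol at ωB97M-V/def2-TZVP. The blind forecast of 27.0 kcal/mol for the barrier in free energy (harmonic, 1 atm) above the separated molecules at ωB97M-V/def2-TZVP//B3LYP-D3(BJ)/def2-SVP in the gas phase came out 1.5 kcal/mol too high, which counts as a hit.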